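Look at the two molecules on the board, the nitrile oxide `N#C[C:4]#[N+:5][O-:2]` and the alkene `COC(=O)[C:6](F)=[CH2:1]`: you have one pair of starting structures and two ways to join them. What do you see in the nitrile oxide? C4 carries the cyano group and is bonded to N5, and N5 is bonded to O2. And in the alkene? C6 carries the fluorine and the ester group, while C1 is the methylene end. The two ends of the nitrile oxide, C4 and O2, have to find the two ends of the alkene, and a five-membered ring closes.

There are two ways to pair those ends, and that is your fork. On the substituted carbon at oxygen path, C4-C1 forms and O2-C6 forms: `N#C[C:4]#[N+:5][O-:2].COC(=O)[C:6](F)=[CH2:1]>>COC(=O)[C@:6]1(F)[O:2][N:5]=[C:4](C#N)[CH2:1]1`. On the substituted carbon at carbon path, C4-C6 forms and O2-C1 forms: `N#C[C:4]#[N+:5][O-:2].COC(=O)[C:6](F)=[CH2:1]>>COC(=O)[C@:6]1(F)[C:4](C#N)=[N:5][O:2][CH2:1]1`. Compare the rings. In `COC(=O)[C@@:6]1(F)[CH2:1][C:4](C#N)=[N:5][O:2]1`, C6 holds the fluorine, the ester group and the ring oxygen O2, and C1 lies between C4 and C6. In `COC(=O)[C@@:6]1(F)[CH2:1][O:2][N:5]=[C:4]1C#N`, C6 is bonded directly to C4, the carbon with the cyano group, and C1 is bonded to O2. Some changes are shared by the two paths: C1-C6 drops to a single bond, and C4-N5 drops to a double bond.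

What is open, then? How long are the new bonds at each transition state? How high is each barrier? Which path has the smaller barrier, and by how much? And where do the two transition states differ?

You need one convention for what comes: the charges are IAO charges and the bond orders are of Wiberg's kind, in the IAO basis, at B3LYP-D3(BJ)/def2-SVP. The reacting atoms form a ring of five atoms in each transition state. How long are the forming bonds in that ring? Take the pairing of C4 with C1 and of O2 with C6, where the optimised structure has C4-C1 at 2.18 Å and O2-C6 at 2.47 Å at the transition state of the substituted carbon at oxygen path. Now take the rival pairing, where the saddle point has C4-C6 at 2.22 Å and O2-C1 at 2.21 Å at the transition state of the substituted carbon at carbon path.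

On to the heights, and here you need the second convention: barriers are counted from the separated molecules; unless something else is named they are given in electronic energy, in the gas phase, at ωB97M-V/def2-TZVP//B3LYP-D3(BJ)/def2-SVP. Set the two paths side by side, and from the substituted carbon at oxygen path to the substituted carbon at carbon path the barrier in electronic energy above the separated molecules at ωB97M-V/def2-TZVP//B3LYP-D3(BJ)/def2-SVP in the gas phase goes up by 3.3 kcal/mol, from 11.9 kcal/mol to 15.2 kcal/mol. On these barriers, the substituted carbon at oxygen path is favoured over the substituted carbon at carbon path, of the paths computed.

Where do the two transition states stand along their paths? The transition state is early in both paths. Next, the charges, one atom at a time. What about the carbon end of the nitrile oxide? Here the charge on C4 at the transition state of the substituted carbon at oxygen path, 0.00 e, and that at the transition state of the substituted carbon at carbon path, -0.01 e, are about the same. And the oxygen end? Here the charge on O2 at the transition state of the substituted carbon at carbon path, -0.23 e, is more positive than that at the transition state of the substituted carbon at oxygen path, -0.26 e. The alkene carbons carry charge as well: you find -0.32 e on C1 at the transition state of the substituted carbon at oxygen path and 0.27 e on C6. Compare, for the same two atoms, -0.25 e on C1 at the transition state of the substituted carbon at carbon path and 0.22 e on C6.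

What about the two rings at the end of the paths? The reaction energy in electronic energy between the separate, relaxed molecules of the two sides at ωB97M-V/def2-TZVP//B3LYP-D3(BJ)/def2-SVP in the gas phase on the substituted carbon at oxygen path, -55.6 kcal/mol, is lower than that on the substituted carbon at carbon path, -47.0 kcal/mol. Put one final pair beside the gap you already have: the barrier in electronic energy above the separated molecules at B3LYP-D3(BJ)/def2-SVP in the gas phase on the substituted carbon at oxygen path, 8.2 kcal/mol, is lower than that on the substituted carbon at carbon path, 11.8 kcal/mol.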